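`CC(=O)C[C@:2]1([Br:7])[N:3]=[N:1]1`

Which bonds have to be made and broken among C2, N1 and N3 in `CC(=O)C[C@:2]1([Br:7])[N:3]=[N:1]1>>CC(=O)C[C:2][Br:7].[N:3]#[N:1]`?

As drawn, from left to right, this step is a loss of dinitrogen from a diazirine to a carbene.

What stands on the left? The reactant `CC(=O)C[C:2]1([Br:7])[N:3]=[N:1]1` is a single molecule with a three-membered ring of one carbon and two nitrogens, and the two nitrogens are joined by a double bond. The ring carbon is C2, which carries the bromine Br7 and a side chain ending in a methyl ketone. Each of N1 and N3 has just two neighbours, C2 and the other nitrogen.

What stands on the right? There are two separate molecules: the carbene `CC(=O)C[C]Br` and dinitrogen `N#N`.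

Which bonds are gone, and which are new? C2-N3 and C2-N1 break, so the ring opens at both of the bonds from carbon to nitrogen, and no bond forms between atoms that were apart. N3-N1 rises to a triple bond as drawn. C2 is the carbene centre on the right, with two bonds where the ring carbon had four.

Energies, geometries and harmonic frequencies alike come from B3LYP-D3(BJ)/def2-SVP, gas phase; throughout this class one molecule becomes two; a reaction energy here is the product side's energy less the reactant side's, taken between the separate, relaxed molecules of the two sides; 298.15 K, every species an ideal gas at 1 atm. This step's reaction energy is 13.6 kcal/mol in electronic energy and -1.2 kcal/mol in free energy: a correction of -14.8 kcal/mol. One molecule ends as two, so vibration has turned into free motion: the entropy term alone comes to -12.1 kcal/mol; zero-point energy and thermal enthalpy make up the other -2.7 kcal/mol of the correction.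

Class aside, over 8,144 computed steps in which one molecule becomes two, none larger than 24 non-hydrogen atoms, the corrections have their median at -15.1 kcal/mol; -17.1 kcal/mol to -13.3 kcal/mol holds four in five; where no class is known, take 15.1 kcal/mol off the electronic reaction energy and keep a margin of 2.0 kcal/mol. The margin is too narrow for some kinds of splitting, though, which take off about 18 kcal/mol. Narrowed to this class (107 counted steps) the median correction is -14.3 kcal/mol and four in five fall between -14.8 kcal/mol and -12.9 kcal/mol; this step's own correction lies at the lower end of that range. On a further step of the class the estimate of the reaction energy in free energy is its electronic reaction energy less 14.3 kcal/mol, give or take 1.4 kcal/mol, that range's farthest reach from its median; neither margin says how accurate a reaction energy is at this level: each measures the spread of the correction.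

Here the rule by the count of molecules yields -1.5 kcal/mol and the calculation -1.2 kcal/mol: a gap of 0.3 kcal/mol, inside that rule's margin of 2.0 kcal/mol. By the class's median, 13.6 kcal/mol less 14.3 kcal/mol, the estimate for this step is -0.7 kcal/mol: a gap of 0.5 kcal/mol to the computed -1.2 kcal/mol, inside the class's margin of 1.4 kcal/mol; of the two the rule by the count of molecules lands nearer.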